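`FC(F)(F)[S@:9]([S:6][CH3:1])=[O:2]`

When you change nothing but the group on S9, which other quantity moves along with the barrier? Take the case step by step, and begin with one member, the trifluoromethyl one, drawn with its labels: `FC(F)(F)[S@:9]([S:6][CH3:1])=[O:2]>>[CH2:1]=[S:6].FC(F)(F)[S:9][OH:2]`. Read it from left to right. What has to happen? H1 leaves C1 and lands on O2, so H1-C1 breaks and H1-O2 forms, and S6-S9 breaks in the same step. One molecule goes in and two come out. In the first of these, C1-S6 rises to a double bond. The second keeps S9 and the group on it, S9-O2 drops to a single bond, and O2 now carries the former H1. Follow the reacting atoms round: C1, S6, S9, O2, H1, and back to C1. For the trifluoromethyl, cyano, tert-butyl and methyl members they form a ring of five atoms at the transition state.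

Now meet the other members. You have `[CH3:1][S:6][S@:9](=[O:2])C#N` with its cyano group, `COc1ccc([S@:9](=[O:2])[S:6][CH3:1])cc1` with its 4-methoxyphenyl group, `[CH3:1][S:6][S@:9](=[O:2])C(C)(C)C` with its tert-butyl group and `[CH3:1][S:6][S@:9](C)=[O:2]` with its methyl group. Where does the change sit? Directly on S9, one of the reacting atoms, while the part holding C1, H1 and S6 is drawn alike in all five. In every member a carbon atom is bound to S9, and you can sort the members by what that carbon carries. In the trifluoromethyl, tert-butyl and methyl members it has three single bonds to further atoms: three fluorines, three methyl carbons or three hydrogens. In the cyano member it is triple-bonded to nitrogen. In the 4-methoxyphenyl member it belongs to a six-membered ring, with the methoxy group at the opposite ring position.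

How high is the climb? To answer that, you need energies, and the level is ωB97M-V/def2-TZVP//B3LYP-D3(BJ)/def2-SVP in the gas phase and the energies are given in electronic energy, unless something else is named; a barrier is counted from the reactant at its lowest located minimum. Begin with a pair: the barrier in electronic energy above the reactant at its lowest located minimum at ωB97M-V/def2-TZVP//B3LYP-D3(BJ)/def2-SVP in the gas phase for the trifluoromethyl member, 29.4 kcal/mol, and that for the cyano member, 28.7 kcal/mol, are about the same. Next, the calculation places a barrier for the 4-methoxyphenyl member of 30.4 kcal/mol in electronic energy above the reactant at its lowest located minimum at ωB97M-V/def2-TZVP//B3LYP-D3(BJ)/def2-SVP in the gas phase. Then comes the remaining pair: the barrier in electronic energy above the reactant at its lowest located minimum at ωB97M-V/def2-TZVP//B3LYP-D3(BJ)/def2-SVP in the gas phase for the tert-butyl member, 28.2 kcal/mol, and that for the methyl member, 28.3 kcal/mol, are about the same. Across all five members you are looking at a range of 2.2 kcal/mol between the lowest and the highest value of the barrier in electronic energy above the reactant at its lowest located minimum at ωB97M-V/def2-TZVP//B3LYP-D3(BJ)/def2-SVP in the gas phase in the series.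

Now the reaction energies. In rising order of the reaction energy in electronic energy between the separate, relaxed molecules of the two sides at ωB97M-V/def2-TZVP//B3LYP-D3(BJ)/def2-SVP in the gas phase: the cyano member, 17.5 kcal/mol; the trifluoromethyl member, 21.4 kcal/mol; the methyl member, 26.2 kcal/mol, and the tert-butyl member, 26.6 kcal/mol, about the same; the 4-methoxyphenyl member, 27.8 kcal/mol. Does the reaction energy go along with the barrier here?

Among the five members, in three of the five pairs that differ in both, the lower barrier in electronic energy above the reactant at its lowest located minimum at ωB97M-V/def2-TZVP//B3LYP-D3(BJ)/def2-SVP in the gas phase goes with the lower reaction energy between the separate, relaxed molecules of the two sides, in the other two with the higher: the two do not go one way together.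

Look next at S9, the atom that carries the group. For what follows, charges are IAO charges and bond orders are Wiberg bond orders in the IAO basis, at B3LYP-D3(BJ)/def2-SVP. What charge does that atom hold at the transition state? In rising order of the charge on S9 at the transition state: the tert-butyl member, 0.62 e, and the trifluoromethyl member, 0.64 e, about the same; the methyl member, 0.68 e, and the 4-methoxyphenyl member, 0.70 e, about the same; the cyano member, 0.77 e. And its neighbour, the atom that stays bound to C1? In rising order of the charge on S6 at the transition state: the methyl member, -0.02 e, and the 4-methoxyphenyl member, -0.01 e, and the tert-butyl member, -0.01 e, about the same; the trifluoromethyl member, 0.02 e, and the cyano member, 0.03 e, about the same.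

How far along the path does each transition state stand? The transition state of the trifluoromethyl member is central, the transition state of the cyano member is central, and the transition state of the methyl member is central. In the remaining two cases, the transition state of the 4-methoxyphenyl member is late, and the transition state of the tert-butyl member is late. You can put figures on this for a pair of members: on average the three forming and breaking bonds stand at 54% of their change in bond order at the transition state of the cyano member, and on average the three forming and breaking bonds stand at 61% of their change in bond order at the transition state of the 4-methoxyphenyl member.

Do the bonds keep pace with one another? At the transition state of the trifluoromethyl member, H1-O2, H1-C1 and S6-S9 are about equally far along, and at the transition state of the 4-methoxyphenyl member, H1-O2, H1-C1 and S6-S9 are about equally far along. Finally, take the two bonds to H1 in one more member: at the transition state of the tert-butyl member, H1-C1 and H1-O2 are about equally far along.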